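`CC(C)(C)[N+:9](=[CH2:6])[O-:2].CO[C:4]#[C:3]C>>CO[C:4]1=[C:3](C)[CH2:6][N:9](C(C)(C)C)[O:2]1`

`CC(C)(C)[N+:9](=[CH2:6])[O-:2].C[C:3]#[C:4]CO>>CC(C)(C)[N:9]1[CH2:6][C:3](C)=[C:4](CO)[O:2]1`

Taken from left to right as drawn, each of the two reactions is a 1,3-dipolar cycloaddition of a nitrone to an alkyne.

One group is all that changes from reaction to reaction: C4 carries a methoxy group in the methoxy member and a hydroxymethyl group in the hydroxymethyl member. Left-hand side, both members: the nitrone, with a tert-butyl group on N9, the methylene carbon C6 double-bonded to N9, and O2 bonded to N9. N9 carries the formal plus charge, O2 the formal minus. Its partner is an alkyne with the triple bond C3-C4, a methyl group on C3 and the varied group on C4. Right-hand side: one neutral molecule, with a five-membered ring running O2, N9, C6, C3, C4 and back to O2. Two bonds form: C6-C3 and O2-C4. Nothing is gone entirely. C6-N9 drops to a single bond, and C3-C4 drops to a double bond. Placement, to keep straight: on both sides the varied group sits directly on C4, an atom whose bonds change. In the methoxy member its oxygen is the atom attached to C4, and on the right-hand side C4 then holds two oxygens, O2 and the methoxy oxygen. In the hydroxymethyl member a methylene carbon is attached to C4, and the hydroxyl oxygen stands one atom further off.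

Structures are not part of the comparison: reactants and products are those of B3LYP-D3(BJ)/def2-SVP, and so are the harmonic frequencies; two reaction energies within 1.0 kcal/mol of each other are too close to call; otherwise the more negative one is named as the lower; the reaction energies compared come from the single level B3LYP-D3(BJ)/def2-SVP, for the gas phase; either member's reaction energy is a difference between the separate, relaxed molecules of the two sides: right-hand side less left-hand side; the zero-point-corrected energy of a molecule is its electronic energy together with what its harmonic vibrations hold at absolute zero.

Taken in electronic energy, the reaction energy is -56.5 kcal/mol in the methoxy member's case and -50.1 kcal/mol in the hydroxymethyl member's: a difference of 6.4 kcal/mol, and the methoxy member lies lower.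

The methoxy member has a reaction energy of -52.9 kcal/mol in the zero-point-corrected energy, the hydroxymethyl member one of -46.1 kcal/mol: a difference of 6.8 kcal/mol, and the methoxy member lies lower.

Subtracting the methoxy member's reaction energy from the hydroxymethyl member's gives the energy of a formal exchange: the hydroxymethyl member's reaction forwards, the methoxy member's backwards.

On going from electronic energy to the zero-point-corrected energy the reaction energy of the methoxy member shifts by +3.6 kcal/mol, the one of the hydroxymethyl member by +4.0 kcal/mol; the difference reads +6.4 kcal/mol in electronic energy and +6.8 kcal/mol in the zero-point-corrected energy and so changes by 0.4 kcal/mol.

For 482 counted pairs from 461 reactions of the class, one reaction energy shifts by 3.9 kcal/mol and a pair's difference by 0.2 kcal/mol (median sizes); in eight pairs out of ten the difference changes by 0.4 kcal/mol at most; 315 pairs can be ranked in electronic energy, and in the zero-point-corrected energy the ranking is unchanged in 305, reversed in none and lost, as too close, in 10; this pair is one of the pairs counted for the class.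

Given a further pair from this class, take the difference as it stands in electronic energy and use that value in the zero-point-corrected energy: eight pairs out of ten stay within 0.4 kcal/mol; the ranking is kept in 305 of 315 ranked pairs; one reaction energy alone shifts by 3.9 kcal/mol in the median, at least double the 0.2 kcal/mol of a difference; the counts compare one setting with the other and give no verdict on the harmonic treatment.

This pair's own difference changes by 0.4 kcal/mol between the two settings, within the rule's 0.4 kcal/mol; the ranking is the same both times: the methoxy member lies lower in electronic energy and in the zero-point-corrected energy.

How often such an estimate holds was counted on some computed cases of the class; for further cases it may hold less often.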